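Look at what is drawn: the reaction is `COC(=O)C[N+:6](=[CH2:9])[O-:1].N#Cc1cccc([C:2]#[CH:4])c1>>COC(=O)C[N:6]1[CH2:9][C:2](c2cccc(C#N)c2)=[CH:4][O:1]1`. On the left you have a nitrone, `[CH2:9]=[N+:6]([O-:1])CC(=O)OC`. Its nitrogen N6 carries a methylene group with a methyl ester, its oxygen is O1, and its carbon end is the methylene C9. In the alkyne, C2 bears the aryl ring and C4 bears a hydrogen. Two bonds form: C9-C2 and O1-C4. C9-N6 drops to a single bond, and the triple bond C2-C4 ends up double in the drawn product, a ring of five atoms.

What changes between the two members? The aryl group on C2 is 3-cyanophenyl in the reaction above and pentafluorophenyl in `[CH:4]#[C:2]c1c(F)c(F)c(F)c(F)c1F`. The rest of the drawing stays as it was. The varied group sits directly on C2, an atom that gains a bond.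

What would you forecast from the structures alone? The forecaster reasoned that the filled orbital of the nitrone would meet the empty orbital of the alkyne. It reasoned that a more electrophilic triple bond should bring a lower barrier. The pentafluorophenyl group was thought to pull electrons far more strongly than the 3-cyanophenyl group. The forecaster argued that negative charge should build on C2 and that the fluorinated ring should carry it with more ease. The forecaster expected the pentafluorophenyl member to have the lower barrier, and it guessed a margin as well.

How high does each barrier stand? Unless the sentence names something else, read every energy as electronic energy at ωB97M-V/def2-TZVP on geometries from B3LYP-D3(BJ)/def2-SVP in the gas phase and every barrier as measured from the separated molecules. The blind forecast that the pentafluorophenyl member would have the lower barrier holds: the barrier in electronic energy above the separated molecules at ωB97M-V/def2-TZVP//B3LYP-D3(BJ)/def2-SVP in the gas phase for the 3-cyanophenyl member, 10.0 kcal/mol, is higher than that for the pentafluorophenyl member, 8.2 kcal/mol. The blind forecast of 1.5 kcal/mol for the gap by which the pentafluorophenyl member would lie below the other, both barriers taken in electronic energy above the separated molecules at ωB97M-V/def2-TZVP//B3LYP-D3(BJ)/def2-SVP in the gas phase, came out 0.3 kcal/mol too small, which counts as a hit. Computed side by side, the barrier in electronic energy above the separated molecules at ωB97M-V/def2-TZVP//B3LYP-D3(BJ)/def2-SVP in the gas phase of the 3-cyanophenyl member lies 1.8 kcal/mol above that of the pentafluorophenyl member.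

Now step inside each transition state. The bond to ask about is C9-C2, which reaches the atom carrying the varied group, and then O1-C4 at the terminal carbon. How far has each come? Here by bond order is meant the Wiberg bond order in the IAO basis, at B3LYP-D3(BJ)/def2-SVP. The two members are about the same in the mean share of their change in bond order that the two forming bonds have made, the share of its change in bond order that C9-C2 has made, the share of its change in bond order that O1-C4 has made and the synchronicity, all at the transition state. Take the members one at a time: at the transition state of the 3-cyanophenyl member, O1-C4 and C9-C2 are about equally far along, and O1-C4 and C9-C2 are about equally far along at the transition state of the pentafluorophenyl member. And where on the path does the saddle point lie? The transition state is early in both members.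

Where does each step end? In the calculation, the reaction energy in electronic energy between the separate, relaxed molecules of the two sides at ωB97M-V/def2-TZVP//B3LYP-D3(BJ)/def2-SVP in the gas phase for the pentafluorophenyl member, -56.4 kcal/mol, is lower than that for the 3-cyanophenyl member, -54.2 kcal/mol. Set beside all this one last pair of barriers: the barrier in electronic energy above the separated molecules at B3LYP-D3(BJ)/def2-SVP in the gas phase for the 3-cyanophenyl member, 4.0 kcal/mol, is higher than that for the pentafluorophenyl member, 1.8 kcal/mol.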